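`FC(F)(F)[C:6]#[CH:9].C[S:4][OH:5]>>C[S@@:4](/[CH:9]=[CH:6]/C(F)(F)F)=[O:5]`

`O=[N+]([O-])c1ccc([C:6]#[CH:9])cc1.C[S:4][OH:5]>>C[S@@:4](/[CH:9]=[CH:6]/c1ccc([N+](=O)[O-])cc1)=[O:5]`

The two reactions shown share their class: either one, taken from left to right as drawn, is a syn addition of a sulfenic acid to an alkyne over five centres, giving the vinyl sulfoxide.

The single change between the two reactions is the group on C6: a trifluoromethyl group in the trifluoromethyl member, a 4-nitrophenyl group in the 4-nitrophenyl member. The left-hand side of each reaction holds two separate molecules. One is the alkyne, in which C6 and C9 share a triple bond and C9 carries a hydrogen atom. The other, identical in both members, is the sulfenic acid, with a methyl group on S4, then O5, then H5 in a chain. The right-hand side of each reaction holds one molecule, the vinyl sulfoxide. It has two bonds that the left-hand side lacks, C6-H5 and C9-S4, and the O5-H5 bond is gone. C6-C9 is drawn double on this side, and the sulfur-oxygen bond is drawn double as well. On both sides the changed group sits directly on C6, an atom whose bonds change. Its three fluorine atoms in the trifluoromethyl member stand on the carbon bound to C6. Its nitro group in the 4-nitrophenyl member stands on the ring carbon opposite the one bound to C6.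

Lower means more negative or less positive, and a lower member is named only where the two differ by more than 1.0 kcal/mol; the same structures, optimised at B3LYP-D3(BJ)/def2-SVP, are used for both kinds of energy, and the harmonic frequencies come from that level; neither the level nor the medium changes: each number is a reaction energy at B3LYP-D3(BJ)/def2-SVP in the gas phase; right-hand side less left-hand side, taken between the separate, relaxed molecules of the two sides: that is either member's reaction energy; each free energy is that of ideal gases at 1 atm and 298.15 K; two molecules end as one in both reactions: translation and rotation are given up for vibration, a loss of entropy that the free energy counts and the electronic energy does not.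

The trifluoromethyl member's reaction energy in electronic energy amounts to -32.3 kcal/mol, the 4-nitrophenyl member's to -26.5 kcal/mol: the trifluoromethyl member is lower in reaction energy by 5.8 kcal/mol.

For the reaction energy in free energy the calculation returns -18.0 kcal/mol for the trifluoromethyl member and -12.0 kcal/mol for the 4-nitrophenyl member: a difference of 6.0 kcal/mol, and the trifluoromethyl member lies lower.

The 4-nitrophenyl member's reaction energy less the trifluoromethyl member's equals the energy of an exchange on paper, in which the 4-nitrophenyl member's reaction runs forwards and the trifluoromethyl member's backwards.

On going from electronic energy to free energy the reaction energy of the trifluoromethyl member shifts by +14.3 kcal/mol, the one of the 4-nitrophenyl member by +14.5 kcal/mol; with its sign, the difference is +5.8 kcal/mol before and +6.0 kcal/mol after the change, 0.2 kcal/mol apart.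

Within the class (217 counted pairs from 172 reactions), a pair's difference changes by a median of 0.4 kcal/mol, against 14.9 kcal/mol for a reaction energy alone, both as sizes; in eight pairs out of ten the change is 0.8 kcal/mol or less; of 144 pairs with a lower member in electronic energy, that member is still the lower in free energy in 135, the other one in none, and the call is too close in 9; that count includes this pair.

For a pair of the class that was not counted, the difference in electronic energy is kept as the estimate in free energy, with 0.8 kcal/mol either way covering eight cases out of ten; of the 144 ranked pairs the ranking survives in 135; single reaction energies are shifted at least twice as much, 14.9 kcal/mol against 0.4 kcal/mol in the median; whether the harmonic treatment is right in itself, these counts do not say.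

In this pair the difference changes by 0.2 kcal/mol, within the rule's 0.8 kcal/mol; and the trifluoromethyl member keeps the lower reaction energy from electronic energy to free energy.

How often such an estimate holds was counted on some computed cases of the class; for further cases it may hold less often.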